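Question: for the reaction `CC[NH:3][OH:5].[H]/[N:6]=N/N>>CC[N-:3][NH:6]N=[NH2+].[OH2:5]`, which bonds change, in what sequence do they change along the path, where does the transition state lie, and how high is the barrier?

Start from the structures as drawn. In `CC[NH:3][OH:5]` the nitrogen N3 bears three things: an ethyl group, the hydrogen H3 and the hydroxyl oxygen O5. In `[H]/[N:6]=N/N` the nitrogen N6 is the terminal atom of a chain of three nitrogens; it carries one hydrogen and is doubly bonded to the middle nitrogen, whose other neighbour is an amino group. The products are `CC[N-:3][NH:6]N=[NH2+]` and `[OH2:5]`. In the nitrogen-containing product N3 is drawn with a negative formal charge, the double bond between N6 and the middle nitrogen has dropped to a single bond, and the far terminal nitrogen, now doubly bonded to the middle one, is drawn with a positive formal charge. Four bonds form or break. N3-N6 forms and O5-H3 forms. N3-H3 breaks and N3-O5 breaks. The oxygen therefore leaves N3 carrying H3 with it, as water.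

What would one expect from these structures alone? The forecaster reasoned that the ethyl group would give no support to N3 as the oxygen departs. It thought that N6 should be a weak nucleophile. The forecaster judged that a product with separated charges would be costly to build, and that cleaving the nitrogen-oxygen bond and shifting the hydrogen over a tight cycle would be costly too. The barrier was accordingly expected to be high. On the sequence, the forecaster argued that the heavy atoms should move ahead of the hydrogen. The oxygen would have to take up negative charge before it could pull H3 across, so N3-O5 should change before O5-H3. The forecaster concluded that the transition state should be late, since the product was expected to lie high in energy. It reasoned that the hydrogen transfer would be completed in a separate phase past the saddle point, so that the path would run in two stages.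

Now the path itself, from the reactant end. Two conventions come beforehand: unless something else is named, an energy here is an electronic energy at B3LYP-D3(BJ)/def2-SVP in the gas phase, and a barrier is counted from the complex of the two partners; by bond order is meant the Wiberg bond order in the IAO basis, by charge the IAO charge.

On the way up the climb, the things to look at are the distance between the two nitrogens and the state of the oxygen's bond to N3, beside the hydrogen that still sits on N3: 26% into the stretch of the path in which the bonds change, the electronic energy at B3LYP-D3(BJ)/def2-SVP in the gas phase stands at 53.7 kcal/mol above the complex of the two partners; N3-N6 is 2.01 Å long (bond order 0.30), O5-H3 is 1.79 Å long (0.05), N3-H3 is 1.02 Å long (0.85), N3-O5 is 2.01 Å long (0.63).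

Where is the top? The calculation answers that the transition state lies at 43% of the stretch of the path in which the bonds change. Regarding its position, the blind forecast that the transition state would be late does not hold: judged by how far the bond changes have come, the transition state is early.

The height of that top is a barrier in electronic energy above the complex of the two partners at B3LYP-D3(BJ)/def2-SVP in the gas phase that comes to 59.0 kcal/mol. A single-point energy on the same geometries yields a barrier in electronic energy above the complex of the two partners at ωB97M-V/def2-TZVP//B3LYP-D3(BJ)/def2-SVP in the gas phase that comes to 65.0 kcal/mol. Set against the height, the blind forecast of 42.0 kcal/mol for the barrier in electronic energy above the complex of the two partners at B3LYP-D3(BJ)/def2-SVP in the gas phase lies 17.0 kcal/mol under the calculated value.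

Just past the top, the atom to watch is H3, placed between N3 and O5, while the two heavy-atom distances around N3 remain worth reading: 49% into the stretch of the path in which the bonds change, the electronic energy at B3LYP-D3(BJ)/def2-SVP in the gas phase stands at 58.1 kcal/mol above the complex of the two partners; N3-N6 is 1.88 Å long (bond order 0.53), O5-H3 is 1.38 Å long (0.27), N3-H3 is 1.11 Å long (0.64), N3-O5 is 2.14 Å long (0.40).

Next comes the question of sequence. For the oxygen's departure, N3-O5 is half changed at 38% of the stretch of the path in which the bonds change. For the hydrogen's arrival on the oxygen, O5-H3 is half changed at 54% of that stretch. The blind forecast that N3-O5 would change before O5-H3 along the path holds: along the path O5-H3 lags behind N3-O5. The other two bonds stand in the same relation to the nitrogen-oxygen cleavage: along the path N3-N6 lags behind N3-O5, and along the path N3-H3 lags behind N3-O5.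

What remains is the shape of the path as a whole, and here the blind forecast that the path would run in two stages does not hold: along the path the bonds change in one stage.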